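`C/[N:1]=[N+:7](\C)[N-:6]c1ccc(Br)cc1.Cl[C:4]#[CH:2]>>C[N:1]1[N:7](C)[N:6](c2ccc(Br)cc2)[C:4](Cl)=[CH:2]1`

`C/[N:1]=[N+:7](\C)[N-:6]c1c(F)c(F)c(F)c(F)c1F.Cl[C:4]#[CH:2]>>C[N:1]1[N:7](C)[N:6](c2c(F)c(F)c(F)c(F)c2F)[C:4](Cl)=[CH:2]1`

One class holds both reactions shown: taken from left to right as drawn, either one is a 1,3-dipolar cycloaddition of an azimine to an alkyne.

Same skeleton in the 4-bromophenyl member and the pentafluorophenyl member: the left-hand side holds an azimine, a chain of three nitrogens N1, N7 and N6, and an alkyne. N1 and N7 each carry a methyl group, N1 is double-bonded to N7, N7 has the formal positive charge and N6 the formal negative charge. The alkyne has its triple bond between C2 and C4, with hydrogen on C2 and chlorine on C4.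

The right-hand side is one neutral molecule per member, with a ring of five atoms: N1, N7, N6, C4, C2. For both members, N1-C2 forms and N6-C4 forms. No bond is gone outright. N1-N7 drops to a single bond and C2-C4 drops to a double bond. The formal charges on N7 and N6 are gone.

The one changed group is the aryl ring on N6: 4-bromophenyl in one member, pentafluorophenyl in the other. On both sides it sits directly on N6, an atom whose bonds change: on the left at the negatively charged end of the chain, on the right at the ring nitrogen between N7 and C4. In the 4-bromophenyl member, the bromine stands on the aryl carbon opposite the one attached to N6. In the pentafluorophenyl member, fluorine stands on all five aryl carbons other than the attached one.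

Which member has the lower, that is the more negative, reaction energy is said only for differences above 1.0 kcal/mol; both reaction energies are defined alike: the difference between the separate, relaxed molecules of the two sides, with the left-hand side subtracted; the structures of reactants and products were optimised once, at B3LYP-D3(BJ)/def2-SVP, and both levels use them; only the level changes; the reaction energies stay electronic and in the gas phase.

At M06-2X/def2-TZVP the reaction energy of the 4-bromophenyl member is -56.8 kcal/mol and that of the pentafluorophenyl member -54.1 kcal/mol; the two differ by 2.7 kcal/mol, with the 4-bromophenyl member the lower.

The 4-bromophenyl member has a reaction energy of -60.8 kcal/mol at ωB97M-V/def2-TZVP, the pentafluorophenyl member one of -58.0 kcal/mol; the difference comes to 2.8 kcal/mol, and the lower value belongs to the 4-bromophenyl member.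

The difference, the pentafluorophenyl member's reaction energy less the 4-bromophenyl member's, is what a formal exchange would cost or give: the pentafluorophenyl member's reaction forwards together with the 4-bromophenyl member's backwards.

The step from M06-2X/def2-TZVP to ωB97M-V/def2-TZVP changes the reaction energy of the 4-bromophenyl member by -4.0 kcal/mol and that of the pentafluorophenyl member by -3.9 kcal/mol; the difference between the two changes by 0.1 kcal/mol, from +2.7 kcal/mol to +2.8 kcal/mol.

In this class, where 570 pairs of 377 reactions are counted, the median sizes are 2.8 kcal/mol for the shift of a reaction energy and 0.3 kcal/mol for the change of a difference; in eight pairs out of ten the change stays at 0.7 kcal/mol or less; ranking is possible at M06-2X/def2-TZVP for 473 pairs: at ωB97M-V/def2-TZVP the ranking comes out the same in 444, opposite in none, too close to call in 29; this pair is part of that count.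

If the pair is a new one of this class, carry the difference at M06-2X/def2-TZVP over unchanged; eight times out of ten the difference at ωB97M-V/def2-TZVP lies within 0.7 kcal/mol of that; the ranking is kept in 444 of 473 ranked pairs; one reaction energy alone shifts by 2.8 kcal/mol in the median, at least double the 0.3 kcal/mol of a difference; the accuracy of either level is not what these counts test.

This pair: a change of 0.1 kcal/mol in the difference, within the 0.7 kcal/mol that covers eight pairs in ten; and the 4-bromophenyl member keeps the lower reaction energy from M06-2X/def2-TZVP to ωB97M-V/def2-TZVP.

How often such an estimate holds was counted on some computed cases of the class; for further cases it may hold less often.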